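`[Pd+:2]<-1(<-[CH:6](=[CH2:1]1)C#N)([c:3]1cccc(c1)[C@H](Nc1nc2n(n1)c(=O)cc(CC)[nH]2)C)(<-[P:4](C)(C)C)<-[P:5](C)(C)C`

The organic partner is an aryl ring bonded to palladium through C3, and beside it on the same metal sits a cyano-bearing alkene; here is the step: `[Pd+:2]<-1(<-[CH:6](=[CH2:1]1)C#N)([c:3]1cccc(c1)[C@H](Nc1nc2n(n1)c(=O)cc(CC)[nH]2)C)(<-[P:4](C)(C)C)<-[P:5](C)(C)C>>[Pd+:2]1<-2(<-[P:5](C)(C)C)(<-[P:4](C)(C)C)<-[cH]3[c:3]2([CH2:1][C@H:6]1C#N)cccc3[C@H](Nc1nn2c([nH]c(CC)cc2=O)n1)C`

An arrow marks a ligand atom that lends electrons to the metal, and neighbouring carbons with arrows are held side-on as one unit. Reading the start that way, the alkene sits on Pd2 through C6 and C1, with C6 carrying the cyano group and C1 being the terminal methylene. The source of structures and energies is a neural network potential, OrbMol v2. The aryl ring carries one side chain, meta to C3: a stereogenic carbon with a methyl group and an amine nitrogen, and that nitrogen links on to a fused triazole and pyrimidinone pair. The pyrimidinone ring holds a lactam carbonyl and an ethyl group. The step is the shift of an aryl carbon from cationic palladium to a bound alkene. At the start Pd2 bears two trimethylphosphine ligands. The system is a singly charged cation, treated without a counterion. As drawn, C3-C1 forms, Pd2-C1 breaks, C6-C1 drops from a double to a single bond and Pd2-C3 loosens. In the end form, C1 is a methylene bonded to the aryl ring, and C6 is a stereogenic carbon carrying palladium and the cyano group, while the side-chain carbon keeps its drawn configuration.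

Now the open questions. Which ligand stands opposite which on the metal? On Pd2, C3 lies opposite P4 at the start and C6 opposite P5 at the end, and no rearranged form was calculated. Does the alkene have to turn before C3 can reach C1? The alkene starts in the plane of the other ligands, so no turn from an upright form is in the barrier. How is the aryl ring held once C1 has gone over to it? At the end the ring that moved is held side-on by Pd2, through C3 and a neighbouring carbon, drawn as two arrows.

On to the shape at the three points, beginning with the atoms that move. Before the step C3-C1 is 2.58 Å, at the saddle point 2.08 Å, after the step 1.52 Å. Pd2-C3 is 2.07 Å before the step and 2.15 Å in the transition structure. At the saddle point Pd2-C1 measures 2.32 Å; it is 2.37 Å before the step and 2.73 Å after the step. Then the alkene carbons. C6-C1 passes from 1.36 Å through 1.42 Å in the transition structure to 1.53 Å. Pd2-C6 goes from 2.15 Å in the transition state to 2.08 Å after the step. Last, the phosphines on the metal. Pd2-P4 runs from 2.42 Å through 2.34 Å at the saddle to 2.26 Å. Pd2-P5 is 2.33 Å at the saddle, against 2.29 Å before the step and 2.37 Å after the step.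

OrbMol v2 was fitted to ωB97M-V/def2-TZVPD; a small network trained at this level on like steps corrected its electronic energies. Now to the energies. Gas-phase electronic energy is meant, measured from the starting form, if nothing else is said. The step has a barrier that comes to 3.8 kcal/mol in electronic energy. The barrier comes from a single starting conformer. Beside that figure stands 4.2 kcal/mol as the free energy of activation at 298 K and one atmosphere (Grimme's treatment of low modes). The thermal terms were taken from the potential without the correction. Counted from the start, the final form is 27.9 kcal/mol lower in electronic energy. In free energy at 298 K the end lies at -27.6 kcal/mol against the start. The end form faces an activation barrier of 31.7 kcal/mol in electronic energy for the way back.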